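I start with what the forecaster could see. It had the two drawn molecules, the product, the list of bonds that change, and the question. It had no energy, no length, no bond order.

Let me set the scene myself. The reaction is `Clc1cccc([N:2]=[N+:3]=[N-:8])c1.C[C:1](C)=[CH2:4]>>C[C:1]1(C)[N:8]=[N:3][N:2](c2cccc(Cl)c2)[CH2:4]1`. For names, partner A is `[N-:8]=[N+:3]=[N:2]c1cccc(Cl)c1`, which bears N2, N3 and N8, and partner B is `[CH2:4]=[C:1](C)C`, which bears C1 and C4. Reading the drawing: N2 carries the chlorophenyl ring, N3 sits in the middle, N8 is the terminal nitrogen. C1 carries two methyl groups, C4 is the methylene end. Two bonds form. N2-C4 forms, and N8-C1 forms. The product holds a ring of five atoms. That is all the drawing tells me.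

Now the forecaster's line of thought. The forecaster reasoned that the alkene's filled orbital would donate into the azide's empty orbital. It thought that the two methyl groups on C1 would push against the azide terminus, so the N8-C1 contact should stay long at the transition state. The bond from N2 to the open methylene carbon was expected to be the shorter of the two. On the barrier, the forecaster argued that an unactivated alkene should react with difficulty. It reasoned that the electronic climb would be topped up by the entropy cost of bringing two molecules into one. On the look of the transition state, the forecaster judged that forming bonds still so long should mean an early one.

Now I go to the calculation, one item at a time. Geometry comes before energy.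

I take the methylene end to begin with. The optimised saddle point has an N2-C4 distance of 2.18 Å at the transition state. For this contact, the forecast of 2.12 Å for N2-C4 was 0.06 Å too short, which counts as a hit.

Next, the carbon with the two methyl groups. Here I find an N8-C1 distance of 2.14 Å. The forecast of 2.42 Å for N8-C1 was 0.28 Å too long.

I put the two lengths side by side: N2-C4 at the transition state, 2.18 Å, is longer than N8-C1, 2.14 Å.

How far have the bonds come? I need a measure for that, and the bond orders are of Wiberg's kind, in the IAO basis, at B3LYP-D3(BJ)/def2-SVP. By that measure, N2-C4 has covered 32% of the way to its product bond order at the transition state, and N8-C1 has covered 36% of the way to its product bond order. The pair as a whole: on average the two forming bonds stand at 34% of their change in bond order. The computed path also shows a synchronicity of 0.95 at the transition state. Where the saddle point sits on the path is the next question, and the blind forecast that the transition state would be early holds: the transition state is early.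

What does it cost to get there? A convention is due before any energy: unless something else is named, an energy here is a free energy (low modes after Grimme, 1 atm) at ωB97M-V/def2-TZVP on geometries from B3LYP-D3(BJ)/def2-SVP in the gas phase, and a barrier is counted from the separated molecules.

I look at the two partners separately. As to bending each into shape, the electronic distortion energy of partner A at B3LYP-D3(BJ)/def2-SVP in the gas phase, 22.5 kcal/mol, is larger than that of partner B, 7.9 kcal/mol. The bookkeeping closes: the 22.5 kcal/mol of electronic energy to distort partner A, the 7.9 kcal/mol of electronic energy to distort partner B and the electronic interaction energy of -15.6 kcal/mol between them add up to the barrier of 14.8 kcal/mol in electronic energy above the separated molecules at B3LYP-D3(BJ)/def2-SVP in the gas phase.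

Does the medium matter? In the calculation, going from the gas phase to the SMD (solvation model based on density) continuum model of toluene at B3LYP-D3(BJ)/def2-SVP, in electronic energy, moves the barrier, counted from the separated molecules, by 0.8 kcal/mol, which counts as about the same. I move on.

One item is left. I finish with the quantity that was asked for. The climb comes out as a barrier in free energy (low modes after Grimme, 1 atm) above the separated molecules at ωB97M-V/def2-TZVP//B3LYP-D3(BJ)/def2-SVP in the gas phase that comes to 35.1 kcal/mol. Against that number, the blind forecast of 27.0 kcal/mol for the barrier in free energy (low modes after Grimme, 1 atm) above the separated molecules at ωB97M-V/def2-TZVP//B3LYP-D3(BJ)/def2-SVP in the gas phase was 8.1 kcal/mol too low.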